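`CC(=O)c1ccc([C:1]2=[CH:5][CH2:8][O:4][C:7](=O)[CH2:3]2)cc1`

Two bonds have to break in this step, C3-C7 and C8-O4, and you can find both in the reaction as drawn: `CC(=O)c1ccc([C:1]2=[CH:5][CH2:8][O:4][C:7](=O)[CH2:3]2)cc1>>CC(=O)c1ccc([C:1]([CH:5]=[CH2:8])=[CH2:3])cc1.O=[C:7]=[O:4]`.

As drawn, from left to right, this step is a retro-hetero-Diels-Alder loss of carbon dioxide from a 3,6-dihydro-2-pyranone to a diene.

What do you have on the left? The reactant, `CC(=O)c1ccc([C:1]2=[CH:5][CH2:8][O:4][C:7](=O)[CH2:3]2)cc1`, is one molecule built on a six-membered ring that holds one oxygen atom, one carbonyl group and one carbon-carbon double bond; a benzene ring is attached to that ring and carries an acetyl group at its para position. Now take the ring atoms by label. C1 bears the aryl group and is doubly bonded to C5, which bears one hydrogen. C5 is joined to the methylene carbon C8, C8 to O4, O4 to the carbonyl carbon C7, C7 to the methylene carbon C3, and C3 back to C1.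

And on the right? You find two molecules: the diene `[CH2:8]=[CH:5][C:1](=[CH2:3])c1ccc(C(C)=O)cc1` and carbon dioxide, `O=[C:7]=[O:4]`. Where have the ring atoms gone? The diene holds C3, C1, C5 and C8 as an open chain of four carbons, with C3 and C8 as its methylene ends. Carbon dioxide holds C7, O4 and the carbonyl oxygen of C7.

Does any bond form between atoms that were apart on the left? None does. C3-C1 rises to a double bond, C5-C8 rises to a double bond, and O4-C7 rises to a double bond. C1-C5 drops to a single bond.

A reaction energy is the difference between the separate, relaxed molecules of the two sides; both levels are run on one set of geometries, from B3LYP-D3(BJ)/def2-SVP; all energies are electronic energies in the gas phase. This step's reaction energy reads 0.5 kcal/mol at B3LYP/def2-SVP and 4.1 kcal/mol at B3LYP-D3(BJ)/def2-SVP, a shift of +3.6 kcal/mol. Among the 492 steps counted for this class, the same change of level shifts the reaction energy by +4.3 kcal/mol in the median, by +3.6 kcal/mol to +5.9 kcal/mol in eight of ten; this step is among those counted and lies at the lower end of that span. As to a further step of the class, the estimate of the reaction energy at B3LYP-D3(BJ)/def2-SVP is the value at B3LYP/def2-SVP plus 4.3 kcal/mol, usually to within 1.6 kcal/mol, that span's farthest reach from its median; such a margin covers the move from one level to the other and says nothing of the error left at the second. Worked on this step, 0.5 kcal/mol plus 4.3 kcal/mol makes 4.8 kcal/mol, where B3LYP-D3(BJ)/def2-SVP gives 4.1 kcal/mol; the difference, 0.7 kcal/mol, is inside the margin.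

How often such an estimate holds was counted on some computed cases of the class; for further cases it may hold less often.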